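`CC/[CH:6]=[N+:3](/C)[CH2-:8].CC[C:7]#[C:4]C>>CC[C@@H:6]1[N:3](C)[CH2:8][C:4](C)=[C:7]1CC`

`C/[N+:3]([CH2-:8])=[CH:6]/[C:5](C)=O.CC[C:7]#[C:4]C>>CC[C:7]1=[C:4](C)[CH2:8][N:3](C)[C@H:6]1[C:5](C)=O`

The pair shown is made of two reactions of a single class: each time, from left to right as drawn, a 1,3-dipolar cycloaddition of an azomethine ylide to an alkyne.

One group is changed between the two reactions: the ethyl member has an ethyl group on C6, and the acetyl member has an acetyl group there, joined to C6 through its carbonyl carbon C5. Each left-hand side holds two molecules. One is the azomethine ylide, with a positive charge on N3, a negative charge on C8 and a double bond between N3 and C6. The other is an alkyne, with C7 and C4 joined by a triple bond, an ethyl group on C7 and a methyl group on C4. Each right-hand side is one neutral molecule, built around a five-membered ring of N3, C6, C7, C4 and C8. To make that ring, C6-C7 forms and C8-C4 forms. C7-C4 drops to a double bond, C6-N3 drops to a single bond, and the charges on N3 and C8 are gone. On both sides the changed group sits directly on C6, an atom whose bonds change. On the right-hand side C6 is a ring carbon bonded to N3 and C7.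

Two reaction energies within 1.0 kcal/mol of each other are too close to call; otherwise the more negative one is named as the lower; the same structures, those optimised at B3LYP-D3(BJ)/def2-SVP, are used at both levels; the four reaction energies are electronic energies, computed for the gas phase; for both members the reaction energy is taken between the separate, relaxed molecules of the two sides, right-hand side less left-hand side.

The ethyl member's reaction energy at B3LYP-D3(BJ)/def2-SVP amounts to -82.7 kcal/mol, the acetyl member's to -67.4 kcal/mol: a difference of 15.3 kcal/mol, and the ethyl member lies lower.

The ethyl member has a reaction energy of -84.3 kcal/mol at ωB97M-V/def2-TZVP, the acetyl member one of -70.3 kcal/mol: the ethyl member is lower in reaction energy by 14.0 kcal/mol.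

The difference, the acetyl member's reaction energy less the ethyl member's, is itself a reaction energy: that of a formal exchange, the acetyl member's reaction run forwards and the ethyl member's run backwards.

Putting ωB97M-V/def2-TZVP in place of B3LYP-D3(BJ)/def2-SVP shifts the ethyl member's reaction energy by -1.6 kcal/mol and the acetyl member's by -2.9 kcal/mol; that takes the difference from +15.3 kcal/mol to +14.0 kcal/mol: a change of 1.3 kcal/mol.

From 582 reactions of this class 876 pairs were formed and counted: this change of level shifts a reaction energy by 3.6 kcal/mol and the difference within a pair by 0.9 kcal/mol, median sizes; in eight pairs out of ten the difference changes by at most 2.0 kcal/mol; of 763 pairs with a lower member at B3LYP-D3(BJ)/def2-SVP, that member is still the lower at ωB97M-V/def2-TZVP in 737, the other one in 1, and the call is too close in 25; the pairs counted for the class include this pair.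

On a further pair from this class, carry the difference at B3LYP-D3(BJ)/def2-SVP over unchanged; eight times out of ten the difference at ωB97M-V/def2-TZVP lies within 2.0 kcal/mol of that; the ranking is kept in 737 of 763 ranked pairs; one reaction energy alone shifts by 3.6 kcal/mol in the median, at least double the 0.9 kcal/mol of a difference; agreement between the two settings is counted; the accuracy of either level is a separate matter.

Held against that rule, this pair's difference changes by 1.3 kcal/mol, within the rule's 2.0 kcal/mol; the ethyl member stays the lower member, at B3LYP-D3(BJ)/def2-SVP and at ωB97M-V/def2-TZVP.

How often such an estimate holds was counted on some computed cases of the class; for further cases it may hold less often.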